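A: Start from the open chain, `[H]/[N:6]=[C:9](\N)[CH:7]=[C:5]=O`. C9 carries an amino group and is doubly bonded to N6, which bears a hydrogen. C7 links C9 to the ketene carbon C5, and C5 carries the oxygen.

B: And the product is `N[C:9]1=[CH:7][C:5](=O)[NH:6]1`. What has to happen?

A: N6-C5 forms, and that closes a ring of four atoms: N6, C9, C7, C5. As drawn, C9-N6 drops to a single bond, C9-C7 rises to a double bond, and C7-C5 drops to a single bond. Nothing breaks.

B: What would one say from the structures alone?

A: The forecaster reasoned that the nitrogen lone pair could add to the ketene carbon much like a tethered nucleophile. It thought the amino group on C9 would push electron density toward N6 and so help the attack. Against that, the forecaster held that the small ring and the bending of the ketene at C5 would add to the cost. The barrier was therefore expected to exceed that of an addition to an open ketene, yet to stay under that of a pericyclic closure.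

B: And the position of the saddle point?

A: The forecaster argued that the closure would not be strongly downhill, so the transition state should be central. With one bond made and none broken, it expected a path in one stage.

B: Then follow the path. Conventions, please.

A: On energies, unless something else is named, an energy here is an electronic energy at B3LYP-D3(BJ)/def2-SVP in the gas phase, and a barrier is counted from the minimum at the reactant end of the path. On bonding, the bond orders are of Wiberg's kind, in the IAO basis.

B: Look at the gap between N6 and C5 on the way up.

A: 25% into the stretch of the path in which the bonds change, the electronic energy at B3LYP-D3(BJ)/def2-SVP in the gas phase stands at 8.4 kcal/mol above the minimum at the reactant end of the path; N6-C5 is 2.19 Å long (bond order 0.20).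

B: Where does the top lie?

A: The transition state comes at 55% of the stretch of the path in which the bonds change. On the position: the blind forecast that the transition state would be central holds: judged by how far the bond changes have come, the transition state is central.

B: How high is it?

A: The calculation gives a barrier of 12.2 kcal/mol in electronic energy above the minimum at the reactant end of the path at B3LYP-D3(BJ)/def2-SVP in the gas phase. On the same geometries it gives a barrier of 14.0 kcal/mol in electronic energy above the minimum at the reactant end of the path at ωB97M-V/def2-TZVP//B3LYP-D3(BJ)/def2-SVP in the gas phase.

B: Against the guessed height?

A: There, the blind forecast of 21.0 kcal/mol for the barrier in electronic energy above the minimum at the reactant end of the path at B3LYP-D3(BJ)/def2-SVP in the gas phase came out 8.8 kcal/mol too high.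

B: Now past the top. What does the new ring bond look like at the end of the stretch?

A: 99% into the stretch of the path in which the bonds change, the electronic energy at B3LYP-D3(BJ)/def2-SVP in the gas phase stands at 6.5 kcal/mol above the minimum at the reactant end of the path; N6-C5 is 1.57 Å long (bond order 0.82).

B: Do the four bonds change in separate phases anywhere on the way?

A: On the shape of the path: the blind forecast that the path would run in one stage holds: along the path the bonds change in one stage.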